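Take the groups on and next to the reacting atoms in `CC[c:1]1o[cH:8][cH:6][cH:2]1.C=C[CH:4]=[O:9]>>C=C[C@H:4]1[C@@H:8]2O[C@@:1](CC)([CH:2]=[CH:6]2)[O:9]1`. What do you find on the ring of `CC[c:1]1[cH:2][cH:6][cH:8]o1`? C1 carries the ethyl group, C8 carries a hydrogen, and the ring oxygen links these two atoms; C2 and C6 are the two inner carbons, each with its hydrogen. And the partner, `C=C[CH:4]=[O:9]`? Its aldehyde carbon C4 carries a hydrogen and the vinyl group, and O9 is the carbonyl oxygen on C4. As drawn, from left to right, this step is a hetero-Diels-Alder reaction of a diene with a heterodienophile. Which bonds change, then? Two bonds form: C8-C4 joins the hydrogen-bearing ring carbon to the aldehyde carbon, and C1-O9 joins the ethyl-bearing ring carbon to the carbonyl oxygen. C4-O9 drops to a single bond. In the furan ring, C8-C6 and C2-C1 drop to single bonds, and C6-C2 rises to a double bond. What is new in `C=C[C@@H:4]1[O:9][C@:1]2(CC)[CH:2]=[CH:6][C@H:8]1O2`? A ring runs through C1, C2, C6, C8, C4 and O9, bridged between C1 and C8 by the former furan oxygen. C1 now bears O9 beside its ethyl group, C8 bears C4, and C4 bears O9, C8, the vinyl group and its hydrogen.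

The two barriers are taken from the separated molecules; one level serves throughout, B3LYP-D3(BJ)/def2-SVP, for geometries and harmonic frequencies too; free energies are for ideal gases at 1 atm each, 298.15 K; in this class two molecules meet at the saddle point. From electronic to Gibbs free energy a barrier adds three changes: zero-point energy, thermal enthalpy, and entropy times minus the temperature. This step's barrier is 22.7 kcal/mol in electronic energy and 37.2 kcal/mol in free energy: a correction of +14.5 kcal/mol. Two molecules become one unit at the saddle point, so free motion turns into vibration: the entropy term alone comes to +14.0 kcal/mol. In the 630 steps counted for this class the median correction is +15.1 kcal/mol, four in five from +14.2 kcal/mol to +15.9 kcal/mol; this step's correction lies inside that range. On a further step of the class add 15.1 kcal/mol to the electronic barrier and keep a margin of 0.9 kcal/mol: that held in at least four of five counted steps. The rule's answer for this step is 37.8 kcal/mol, the calculated barrier 37.2 kcal/mol; they part by 0.6 kcal/mol: inside the margin.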